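The forecaster started from this drawing: `O=[c:9]1[o:6][n:8][c:1](-[c:7]2ccc(F)s2)[o:3]1>>O=[C:9]=[O:6].Fc1cc[c:7]([N:8]=[C:1]=[O:3])s1`. The forecaster thought that the ring would open in one motion. The thienyl group would walk from C1 to N8 during that motion. As drawn, from left to right, this step is a loss of carbon dioxide from a dioxazolone to an isocyanate (the Lossen type).

I check the drawing for myself before I go on. The reactant has a five-membered ring. Going round it, I meet C9, O6, N8, C1, O3 and then C9 again. C9 carries a carbonyl oxygen outside the ring. C1 is double-bonded to N8 and carries the fluorothienyl group through C7. Now the product side. Carbon dioxide holds C9, O6 and the carbonyl oxygen. The isocyanate holds N8, C1 and O3, and N8 is now joined to C7. So C7-N8 forms. C7-C1 breaks, N8-O6 breaks and C9-O3 breaks. That makes one bond formed and three broken. I commit to that count.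

Now I return to the forecaster. The forecaster reasoned that N8-O6 was the weakest bond in the ring. That bond should stretch the most and lead the motion. The forecaster judged that the thienyl shift had to accompany that cleavage. C7-C1 should therefore be strongly stretched at the transition state. The forecaster argued that C9 would let go of O3 only after the other two events had progressed. C9-O3 should be stretched only mildly at the transition state and still be unbroken. The forecaster pictured the transition state in the middle of the path. The forecaster thought the thienyl ring would assist the shift. The forecaster reasoned that three bonds changing at once would still keep the barrier high.

Now the calculation, one bond at a time. I take the migrating bond. The reactant has a C7-C1 distance of 1.44 Å at the reactant end of the path. The optimised structure of the saddle has a C7-C1 distance of 1.50 Å at the transition state. The forecast of 1.85 Å for C7-C1 came out 0.35 Å too long.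

Next I go to the carbonyl carbon and its ring oxygen. The reactant has a C9-O3 distance of 1.39 Å at the reactant end of the path. The calculation then places a C9-O3 distance of 2.06 Å at the transition state. The forecast of 1.65 Å for C9-O3 came out 0.41 Å too short.

Two bonds remain. The ring bond between nitrogen and oxygen starts with an N8-O6 distance of 1.41 Å at the reactant end of the path and then shows an N8-O6 distance of 1.93 Å at the transition state. The new bond to nitrogen stands at a C7-N8 distance of 2.11 Å, and the path ends with a C7-N8 distance of 1.37 Å at the product end of the path.

Distances alone leave me short of a measure of progress, so I need bond orders. Bond orders are Wiberg bond orders in the IAO basis and charges are IAO charges, at B3LYP-D3(BJ)/def2-SVP. C1-O3 rises to a double bond in the isocyanate. O6-C9 rises to a double bond in carbon dioxide. The transition state has C1-O3 with a bond order of 1.47 at the transition state and O6-C9 with a bond order of 1.65.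

Now the four bonds that form or break. C7-N8 stands at 16% of its change in bond order, and C7-C1 stands at 18% of its change in bond order. N8-O6 stands at 64% of its change in bond order, and C9-O3 stands at 76% of its change in bond order. The forecast that N8-O6 would stretch the most and lead, with C9-O3 giving way only later, does not hold: C9-O3 has stretched the most and is furthest along. On average the four forming and breaking bonds stand at 44% of their change in bond order. The same structure has a synchronicity of 0.59 at the transition state. The blind forecast that the transition state would be central holds: the saddle point is central. The path runs in one stage.

What about the two ring oxygens? I see -0.30 e on O3 at the reactant end of the path, then -0.46 e on O3 at the transition state. The other oxygen has -0.21 e on O6 at the reactant end of the path, then -0.31 e on O6 at the transition state.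

That leaves the energy. Unless something else is named, an energy here is a free energy (low modes after Grimme, 1 atm) at ωB97M-V/def2-TZVP on geometries from B3LYP-D3(BJ)/def2-SVP in the gas phase and a barrier is counted from the reactant at its lowest located minimum. The overall step comes with a reaction energy of -49.4 kcal/mol between the separate, relaxed molecules of the two sides, in free energy (low modes after Grimme, 1 atm) at ωB97M-V/def2-TZVP//B3LYP-D3(BJ)/def2-SVP in the gas phase. The calculation gives a barrier of 40.2 kcal/mol above the reactant at its lowest located minimum, in free energy (low modes after Grimme, 1 atm) at ωB97M-V/def2-TZVP//B3LYP-D3(BJ)/def2-SVP in the gas phase. The blind forecast of 37.0 kcal/mol for the barrier in free energy (low modes after Grimme, 1 atm) above the reactant at its lowest located minimum at ωB97M-V/def2-TZVP//B3LYP-D3(BJ)/def2-SVP in the gas phase came out 3.2 kcal/mol too low.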